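`CN(C)C(=O)[CH:4]=[N+:7]=[N-:6].C[C:3]([N+](=O)[O-])=[CH2:2]`

Read the groups off the reacting atoms as drawn: C4 carries a dimethylamide group, C3 carries a nitro group and a methyl group, and the whole reaction is `CN(C)C(=O)[CH:4]=[N+:7]=[N-:6].C[C:3]([N+](=O)[O-])=[CH2:2]>>CN(C)C(=O)[C@H:4]1[N:7]=[N:6][C@@:3](C)([N+](=O)[O-])[CH2:2]1`. The step drawn here, read from left to right, is a 1,3-dipolar cycloaddition of a diazo compound to an alkene.

What is the molecule on the left? It has a chain of three atoms, C4, N7 and N6. C4 stands at one end and bears one hydrogen and the carbonyl carbon of the dimethylamide group. N7, in the middle, carries a formal positive charge. N6, at the outer end, carries a formal negative charge and no other group.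

And the second molecule? It is an alkene with two different ends. C2 is a methylene end with two hydrogens, while C3 bears the nitro group and the methyl group and has no hydrogen.

Which atoms meet? Follow the labels across the arrow. C4 bonds to C2, and C4-C2 is a new bond. N6 bonds to C3, and N6-C3 is a new bond. Those are the two bonds that form. C4-N7, drawn double on the left, drops to a single bond. C2-C3, drawn double in the alkene, drops to a single bond. N7 and N6 are drawn with a double bond on both sides of the arrow, and their formal charges are gone on the right. At the saddle point, C4, N7, N6, C3 and C2 form a ring of five atoms.

What do you have on the right? A five-membered ring as drawn, with C2 as its methylene between C4 and C3. C4 keeps its hydrogen and its dimethylamide group, C3 keeps its nitro and methyl groups, and both carbons are stereocentres.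

The geometries come from B3LYP-D3(BJ)/def2-SVP; the barriers, electronic energies in the gas phase, count from the separated molecules. At M06-2X/def2-TZVP this step's barrier is 14.5 kcal/mol, at ωB97M-V/def2-TZVP 13.4 kcal/mol: a move by -1.1 kcal/mol. Eight of ten of the 633 steps of its class computed alike show a move between -2.0 kcal/mol and -0.9 kcal/mol, with a median of -1.5 kcal/mol: this step lies inside that span. What to allow for on a next step of this class computed alike: 0.6 kcal/mol around the barrier at M06-2X/def2-TZVP with the class's median added, as in eight of ten or more of these steps. Tried on this step: 13.0 kcal/mol expected, 13.4 kcal/mol found at ωB97M-V/def2-TZVP: off by 0.4 kcal/mol, inside the allowance.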